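`Br[c:8]1[cH:3][cH:2]o[cH:9]1.N#C/[CH:5]=[CH:7]/C(F)(F)F`

Student: If the group on C7 is changed from trifluoromethyl to chloro, what happens to the barrier when the cyano alkene adds across the bromofuran?

Tutor: Start with the drawings, before any energy. In the trifluoromethyl member the diene `Brc1ccoc1` meets `N#C/C=C/C(F)(F)F`; in the chloro member the same diene meets `N#C/C=C/Cl`. The labelled reaction of the trifluoromethyl member is `Br[c:8]1[cH:3][cH:2]o[cH:9]1.N#C/[CH:5]=[CH:7]/C(F)(F)F>>N#C[C@@H:5]1[C@H:2]2O[C@H:9]([C:8](Br)=[CH:3]2)[C@H:7]1C(F)(F)F`. Both alkenes carry a cyano group on C5, and the diene carries bromine on C8. Two new bonds form, C2-C5 and C9-C7, and they bridge the furan ring across its oxygen. C3-C8 rises to a double bond, while C2-C3, C8-C9 and C5-C7 drop to single bonds. The varied group stands directly on C7, an atom that gains a bond.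

That opens several questions. How high is the barrier in each member? How far has each new bond come at the transition state, and does C9-C7, at the changed atom, respond differently from C2-C5, at the cyano end? What charge sits on C7, and where does each step end?

Take the energies now. What follows is electronic energy at ωB97M-V/def2-TZVP on geometries from B3LYP-D3(BJ)/def2-SVP in the gas phase wherever nothing else is named, with each barrier counted from the separated molecules. From the trifluoromethyl member to the chloro member the barrier in electronic energy above the separated molecules at ωB97M-V/def2-TZVP//B3LYP-D3(BJ)/def2-SVP in the gas phase goes up by 4.5 kcal/mol, from 14.8 kcal/mol to 19.3 kcal/mol.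

Next, set the two transition states side by side. By bond order is meant the Wiberg bond order in the IAO basis, by charge the IAO charge, at B3LYP-D3(BJ)/def2-SVP. In each member the reacting atoms form a ring of six atoms, and the shape is endo. The transition state is central in both members. The bond to look at is C9-C7, at the atom that carries the group, and then C2-C5, at the atom with the cyano group. The two members are about the same in the share of its change in bond order that C2-C5 has made, the share of its change in bond order that C9-C7 has made, the charge on C2, the charge on C9 and the charge on C5, all at the transition state.

What about C7 itself, the atom with the changed group? The charge on C7 at the transition state of the trifluoromethyl member, -0.18 e, is more negative than that at the transition state of the chloro member, -0.12 e.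

Now the end of the step. Each product is a six-membered carbon ring bridged by oxygen, with bromine on C8 and a double bond drawn at C3-C8. The reaction energy in electronic energy between the separate, relaxed molecules of the two sides at ωB97M-V/def2-TZVP//B3LYP-D3(BJ)/def2-SVP in the gas phase for the trifluoromethyl member, -19.7 kcal/mol, is lower than that for the chloro member, -16.4 kcal/mol.

One last question: how do the two barriers compare on the method used for the geometries? The barrier in electronic energy above the separated molecules at B3LYP-D3(BJ)/def2-SVP in the gas phase for the trifluoromethyl member, 10.7 kcal/mol, is lower than that for the chloro member, 15.8 kcal/mol.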